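`O=c1o[cH:3][cH:4][cH:5][cH:9]1.COC(=O)[C:8](OC(C)=O)=[CH2:2]`

Two bonds have to be made, C9-C2 and C3-C8, and four others change their order in the reaction `O=c1o[cH:3][cH:4][cH:5][cH:9]1.COC(=O)[C:8](OC(C)=O)=[CH2:2]>>COC(=O)[C@@:8]1(OC(C)=O)[C@@H:3]2OC(=O)[C@@H:9]([CH:5]=[CH:4]2)[CH2:2]1`. As drawn, from left to right, this step is a Diels-Alder reaction of a 2-pyrone with an alkene. The pyrone is a six-membered ring of five carbons and one oxygen. The ring oxygen is bonded to the carbonyl carbon and to C3, and the chain C3, C4, C5, C9 runs back to that carbonyl carbon. Written with alternating bonds, the ring has double bonds at C4-C3 and C9-C5, and C5-C4 is a single bond. Each of these four carbons carries one hydrogen. The alkene has its double bond at C2-C8. C2 is a methylene end with two hydrogens. C8 carries no hydrogen and bears two groups: a methyl ester group, attached through its carbonyl carbon, and an acetoxy group, attached through oxygen. The methylene end C2 bonds to C9, the pyrone carbon attached to the carbonyl carbon, and C8 bonds to C3, the pyrone carbon attached to the ring oxygen. C4-C3 drops to a single bond, C9-C5 drops to a single bond, C5-C4 rises to a double bond, and C2-C8 drops to a single bond. No bond breaks in the change as drawn. New in the product is a six-membered carbocycle of C3, C4, C5, C9, C2 and C8, spanned by the lactone bridge between C3 and C9. These two carbons are bridgeheads that each keep their hydrogen, and C8 is now a quaternary carbon that bears both of its groups. Both barriers are electronic energies in the gas phase, counted from the separated molecules, on geometries from B3LYP-D3(BJ)/def2-SVP. From B3LYP-D3(BJ)/def2-SVP to B3LYP-D3(BJ)/def2-TZVP this step's barrier goes from 13.7 kcal/mol to 18.1 kcal/mol: by +4.4 kcal/mol. That move has a median of +4.9 kcal/mol in its class (31 steps computed alike) and runs from +4.1 kcal/mol to +6.2 kcal/mol in eight of ten: this step lies inside that span. For a next step of this class computed alike: add the class's median to the barrier at B3LYP-D3(BJ)/def2-SVP and allow for 1.3 kcal/mol: so near the sum came to the barrier at B3LYP-D3(BJ)/def2-TZVP in eight of ten or more of these steps. For this step too the sum came within the allowance: 18.6 kcal/mol, 0.5 kcal/mol from its barrier at B3LYP-D3(BJ)/def2-TZVP.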